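The reactant end of the path holds two molecules, the sulfine `CC(C)/C=[S+]/[O-]` and the alkene `C=Cc1ccc(Br)cc1`, and no new bond joins them yet. With labels on the reacting atoms, the step is drawn as `CC(C)/[CH:1]=[S+:4]/[O-:6].Brc1ccc([CH:3]=[CH2:5])cc1>>CC(C)[C@@H:1]1[S:4][O:6][C@@H:3](c2ccc(Br)cc2)[CH2:5]1`.

The step drawn here, read from left to right, is a 1,3-dipolar cycloaddition of a sulfine (a thiocarbonyl oxide) to an alkene.

In the sulfine, C1 carries a hydrogen and an isopropyl group and is joined by a double bond to S4. S4 carries a formal positive charge and is bonded in turn to O6, which carries a formal negative charge. C1, S4 and O6 make up a chain of three atoms, and the two ends of that chain are C1 and O6. In the alkene, C3 carries a hydrogen and the bromophenyl ring, and C5 is the methylene end of the double bond C5-C3.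

Two bonds form. C1-C5 joins one end of the chain to the methylene end, and O6-C3 joins the other end to the carbon that bears the ring. In the product, C1, S4, O6, C3 and C5 are the members of a five-membered ring, with S4 bonded to C1 and O6, and C5 bonded to C1 and C3. The isopropyl group stays on C1 and the bromophenyl ring stays on C3. C1-S4 drops to a single bond, C5-C3 drops to a single bond, and the product carries no formal charges. The drawing alone leaves open where the transition state lies and how the two new bonds share the path.

What follows is electronic energy at B3LYP-D3(BJ)/def2-SVP in the gas phase wherever nothing else is named, with each barrier counted from the complex of the two partners. This step's numbers are for its exo transition state, which lies above the endo one. Bond orders are Wiberg bond orders in the IAO basis.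

The atoms to look at along the path are C1 with C5 and O6 with C3. 25% into the stretch of the path in which the bonds change, the electronic energy at B3LYP-D3(BJ)/def2-SVP in the gas phase stands at 14.6 kcal/mol above the complex of the two partners; C1-C5 is 2.32 Å long (bond order 0.22), O6-C3 is 2.53 Å long (0.12).

Where does the transition state lie? The transition state lies at 39% of the stretch of the path in which the bonds change. Judged by how far the bond changes have come, the transition state is early. The saddle point carries a barrier in electronic energy above the complex of the two partners at B3LYP-D3(BJ)/def2-SVP in the gas phase that comes to 16.7 kcal/mol. Beside it stands a barrier in electronic energy above the complex of the two partners at ωB97M-V/def2-TZVP//B3LYP-D3(BJ)/def2-SVP in the gas phase that comes to 24.7 kcal/mol. At this saddle point the two bonds to compare are C1-C5 and O6-C3. At the transition state, O6-C3 is less advanced than C1-C5.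

Do C1-C5 and O6-C3 change together, or one after the other? Along the path C1-C5 changes before O6-C3. Each bond has its own mark on the stretch. C1-C5 is half changed at 41% of the stretch of the path in which the bonds change, and O6-C3 is half changed at 65% of that stretch. The path runs in one stage.

C1-C5 and O6-C3 are again the bonds to look at near the close of the stretch. 96% into the stretch of the path in which the bonds change, the electronic energy at B3LYP-D3(BJ)/def2-SVP in the gas phase stands at 19.2 kcal/mol below the complex of the two partners; C1-C5 is 1.55 Å long (bond order 0.99), O6-C3 is 1.63 Å long (0.84). At 96% of that stretch the path is not yet at its end: the energy there lies 13.2 kcal/mol above the minimum at the product end of the path. The calculation gives a reaction energy of -32.4 kcal/mol in electronic energy between the minima at the two ends of the path at B3LYP-D3(BJ)/def2-SVP in the gas phase. Oxidised sulfur needs a larger basis than def2-SVP. B3LYP-D3(BJ)/def2-SVP puts this step's reaction energy too low: on the same geometries ωB97M-V/def2-TZVP gives -27.3 kcal/mol.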